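A: Start with what is drawn. The reactant is `[H]/N=[C:2]([C:6](=C)O)/[C:1](N)=[N:4]/C`. C2 is an imine carbon whose nitrogen carries one hydrogen. C2 holds two carbon neighbours: C6, which bears a hydroxyl group and a terminal methylene end, and C1, which bears an amino group and is double-bonded to N4. N4 carries a methyl group.

B: And the product?

A: `C=[C:6](O)[N:4](C)[C:1](N)=[C:2]=N`. C6, with its hydroxyl group and methylene end unchanged, now sits on N4. So C6-N4 forms and C2-C6 breaks: the whole enol fragment moves from carbon to nitrogen.

B: What happens to the two bonds in between?

A: As drawn, C1-C2 rises to a double bond and C1-N4 drops to a single bond. C2 ends up with two double bonds, one to C1 and one to its own nitrogen.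

B: So the reacting atoms are C2, C1, N4 and C6. What shape do they take at the saddle point?

A: There they form a ring of four atoms. The geometries of the saddle point and of the minima on both sides were optimised at B3LYP-D3(BJ)/def2-SVP.

B: Then the open questions. How high is the barrier for this shift, and how does that number differ when other levels are applied to the same set of structures?

A: The convention comes ahead of any energy: what follows is electronic energy at B3LYP-D3(BJ)/def2-SVP in the gas phase wherever nothing else is named, with each barrier counted from the minimum at the reactant end of the path.

B: Shifts before absolute values, please. Begin with the level that keeps the basis set of the optimisation.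

A: Set against B3LYP-D3(BJ)/def2-SVP, B3LYP/def2-SVP//B3LYP-D3(BJ)/def2-SVP moves the barrier, counted from the minimum at the reactant end of the path, by 0.1 kcal/mol, which counts as about the same, both in electronic energy in the gas phase.

B: Now the two levels with the other basis set, one after another.

A: Set against B3LYP-D3(BJ)/def2-SVP, M06-2X/def2-TZVP//B3LYP-D3(BJ)/def2-SVP moves the barrier, counted from the minimum at the reactant end of the path, by 0.2 kcal/mol, which counts as about the same, both in electronic energy in the gas phase.

B: And the remaining one?

A: Set against B3LYP-D3(BJ)/def2-SVP, ωB97M-V/def2-TZVP//B3LYP-D3(BJ)/def2-SVP moves the barrier, counted from the minimum at the reactant end of the path, by 0.2 kcal/mol, which counts as about the same, both in electronic energy in the gas phase.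

B: Now the barriers themselves, in the same order of levels.

A: For the migration of C6, with the saddle point and the minima on both sides kept as optimised at B3LYP-D3(BJ)/def2-SVP, the barrier in electronic energy above the minimum at the reactant end of the path in the gas phase comes to 73.0 kcal/mol at B3LYP-D3(BJ)/def2-SVP, 72.9 kcal/mol at B3LYP/def2-SVP, 73.2 kcal/mol at M06-2X/def2-TZVP and 73.3 kcal/mol at ωB97M-V/def2-TZVP.

B: What about the energy between the two end points? Keep the same order.

A: At the geometry's own level the calculation finds a 39.5 kcal/mol reaction energy in electronic energy between the minima at the two ends of the path at B3LYP-D3(BJ)/def2-SVP in the gas phase.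

B: Next level.

A: The step has a 39.6 kcal/mol reaction energy in electronic energy between the minima at the two ends of the path at B3LYP/def2-SVP//B3LYP-D3(BJ)/def2-SVP in the gas phase.

B: Then the third.

A: Here comes a 35.6 kcal/mol reaction energy in electronic energy between the minima at the two ends of the path at M06-2X/def2-TZVP//B3LYP-D3(BJ)/def2-SVP in the gas phase.

B: And the fourth?

A: The computed value is a 37.5 kcal/mol reaction energy in electronic energy between the minima at the two ends of the path at ωB97M-V/def2-TZVP//B3LYP-D3(BJ)/def2-SVP in the gas phase.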